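The bromo member is `Fc1ccc([C:1]#[N+:2][O-:4])cc1.Br[C:7]#[CH:3]>>Fc1ccc(-[c:1]2[n:2][o:4][cH:3][c:7]2Br)cc1`, and the methyl member is `Fc1ccc([C:1]#[N+:2][O-:4])cc1.C[C:7]#[CH:3]>>C[c:7]1[c:1](-c2ccc(F)cc2)[n:2][o:4][cH:3]1`.

One class holds both reactions shown: taken from left to right as drawn, either one is a 1,3-dipolar cycloaddition of a nitrile oxide to an alkyne.

In both members the left-hand side holds the same nitrile oxide, `[O-:4][N+:2]#[C:1]c1ccc(F)cc1`, with a para-fluorophenyl ring on C1 and the chain C1, N2, O4, where N2 carries a positive and O4 a negative formal charge. Its partner is a terminal alkyne with the triple bond C7-C3 and a hydrogen on C3: `[CH:3]#[C:7]Br` in the bromo member, `[CH:3]#[C:7]C` in the methyl member. The right-hand side is a single molecule with a five-membered ring, `Fc1ccc(-[c:1]2[n:2][o:4][cH:3][c:7]2Br)cc1` in the bromo member and `C[c:7]1[cH:3][o:4][n:2][c:1]1-c1ccc(F)cc1` in the methyl member. The ring runs C1, N2, O4, C3, C7 and back to C1. Two bonds form, C1-C7 and O4-C3, in both members. C1-N2 and C7-C3, drawn triple on the left-hand side, are ring bonds on the right-hand side, and the formal charges on N2 and O4 are gone. No bond breaks as drawn. The one group changed is the group on C7: a bromine atom in the bromo member, a methyl group in the methyl member. On the left-hand side it sits directly on the alkyne carbon C7, and on the right-hand side it sits on the same atom, now the ring carbon bonded to C1 and C3.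

The four reaction energies are computed at B3LYP-D3(BJ)/def2-SVP for the gas phase; reaction energies are ranked with their signs, the more negative being the lower, and not ranked at 1.0 kcal/mol or less apart; a reaction energy is, for both members, the difference between the separate, relaxed molecules of the two sides, left-hand side subtracted from right-hand side; neither kind of energy has structures of its own: structures and harmonic frequencies are those of B3LYP-D3(BJ)/def2-SVP; in the free energies the temperature is 298.15 K and each molecule is an ideal gas at 1 atm; two molecules end as one in both reactions: translation and rotation are given up for vibration, a loss of entropy that the free energy counts and the electronic energy does not.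

Taken in electronic energy, the reaction energy is -82.7 kcal/mol in the bromo member's case and -78.0 kcal/mol in the methyl member's; the two differ by 4.7 kcal/mol, with the bromo member the lower.

For the reaction energy in free energy the calculation returns -66.3 kcal/mol for the bromo member and -60.6 kcal/mol for the methyl member, so that the bromo member lies 5.7 kcal/mol lower.

Run the methyl member's reaction forwards and the bromo member's backwards, on paper: the energy of that exchange is the methyl member's reaction energy less the bromo member's.

As the kind of energy changes, the bromo member's reaction energy shifts by +16.4 kcal/mol, the methyl member's by +17.4 kcal/mol; the difference was +4.7 kcal/mol and becomes +5.7 kcal/mol: a change of 1.0 kcal/mol.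

Within the class (245 counted pairs from 172 reactions), one reaction energy shifts by 17.8 kcal/mol and a pair's difference by 0.7 kcal/mol (median sizes); in eight pairs out of ten the difference changes by 1.3 kcal/mol at most; a lower member can be named in electronic energy in 156 pairs: in free energy the same member is lower in 143, the other in none, and the call is too close in 13; this pair is one of the pairs counted for the class.

In the case of one more pair from this class, carry the difference in electronic energy over unchanged; eight times out of ten the difference in free energy lies within 1.3 kcal/mol of that; the lower member stays the lower in 143 of 156 pairs that can be ranked; a difference changes by 0.7 kcal/mol in the median, a reaction energy on its own shifts by 17.8 kcal/mol: at least twice as much; what is measured is the change of the kind of energy, not the error of the harmonic treatment.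

Held against that rule, this pair's difference changes by 1.0 kcal/mol, within the rule's 1.3 kcal/mol; the bromo member stays the lower member, in electronic energy and in free energy.

How often such an estimate holds was counted on some computed cases of the class; for further cases it may hold less often.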